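Look at what the drawing holds before asking anything of a calculation: `c1ccc([C:7]([CH:4]=[CH2:1])=[N+:8]=[N-:6])cc1>>c1ccc([C:7]2=[CH:4][CH2:1][N:6]=[N:8]2)cc1`. On the left, C7 carries the phenyl ring, the vinyl group through C4 and the diazo group through N8, with a formal positive charge on N8 and a formal negative charge on N6. The two ends of this chain are the methylene end C1 and N6. C4 bears one hydrogen, C1 two.

The step drawn here, read from left to right, is a 1,5-electrocyclisation of a vinyldiazo compound to a 3H-pyrazole.

What has to happen to the bonds? C1-N6 forms, and the ring in the product holds five atoms: C7, C4, C1, N6 and N8. C1-C4 and C7-N8 drop to single bonds and C4-C7 rises to a double bond. The phenyl ring stays on C7, and the product carries no formal charges.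

Two things remain open. How high is the barrier to this closure, and how much of any such number belongs to the level that produced it? The saddle point and the minima on both sides were optimised at B3LYP-D3(BJ)/def2-SVP; each other level is a single point on those structures. Energies are given in electronic energy at B3LYP-D3(BJ)/def2-SVP in the gas phase, unless something else is named, and a barrier is counted from the reactant at its lowest located minimum.

What does the geometry's own level say? The calculation gives a barrier in electronic energy above the reactant at its lowest located minimum at B3LYP-D3(BJ)/def2-SVP in the gas phase that comes to 23.7 kcal/mol. And how do the two sides stand against each other? The ring closure comes out with a reaction energy in electronic energy between the separate, relaxed molecules of the two sides at B3LYP-D3(BJ)/def2-SVP in the gas phase that comes to -8.7 kcal/mol.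

A sceptic now asks for another level on the same structures. What does PBE0-D3(BJ)/def2-TZVP make of the saddle point? A single point yields a barrier in electronic energy above the reactant at its lowest located minimum at PBE0-D3(BJ)/def2-TZVP//B3LYP-D3(BJ)/def2-SVP in the gas phase that comes to 23.4 kcal/mol. In electronic energy in the gas phase, the change from B3LYP-D3(BJ)/def2-SVP to PBE0-D3(BJ)/def2-TZVP//B3LYP-D3(BJ)/def2-SVP moves the barrier, counted from the reactant at its lowest located minimum, by 0.4 kcal/mol, which counts as about the same. And the two sides? They stand at a reaction energy in electronic energy between the separate, relaxed molecules of the two sides at PBE0-D3(BJ)/def2-TZVP//B3LYP-D3(BJ)/def2-SVP in the gas phase that comes to -13.7 kcal/mol.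

One more check is open: what does ωB97X-D/def2-TZVP give on those structures? Its single point brings a barrier in electronic energy above the reactant at its lowest located minimum at ωB97X-D/def2-TZVP//B3LYP-D3(BJ)/def2-SVP in the gas phase that comes to 26.1 kcal/mol. For the two sides it brings a reaction energy in electronic energy between the separate, relaxed molecules of the two sides at ωB97X-D/def2-TZVP//B3LYP-D3(BJ)/def2-SVP in the gas phase that comes to -13.4 kcal/mol. In electronic energy in the gas phase, the change from B3LYP-D3(BJ)/def2-SVP to ωB97X-D/def2-TZVP//B3LYP-D3(BJ)/def2-SVP raises the barrier, counted from the reactant at its lowest located minimum, by 2.3 kcal/mol.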